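Four bonds have to be made or broken in `C[CH:9](O)[CH:3](O)[NH:7]N.[H]/[N:1]=[CH:2]\C>>C[CH:2]([NH2:1])[CH:9](C)O.N/[N:7]=[CH:3]/O`: C9-C2 and N1-H7 form, C9-C3 and H7-N7 break. The bonds that change in this step: a carbon-carbon bond forms, a hydrogen-nitrogen bond forms, a carbon-carbon bond breaks, a hydrogen-nitrogen bond breaks, a carbon-nitrogen single bond becomes a double bond and a carbon-nitrogen double bond becomes a single bond; the members of its class, steps that start from two molecules, drawn from a public data set and recomputed here, share this pattern. For the class it counts which bonds change and which of them share an atom, nothing else in the molecules; no member has more than 10 non-hydrogen atoms.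

One molecule, `C[CH:9](O)[CH:3](O)[NH:7]N`, is a three-carbon chain that ends in a hydrazine unit. C9 carries a methyl group, a hydroxyl group and a hydrogen, and it is bonded to C3. C3 carries another hydroxyl group and a hydrogen, and its remaining neighbour is N7. N7 holds H7 and a terminal amino group. The other molecule, `[H]/[N:1]=[CH:2]\C`, is an imine: C2 carries a methyl group and a hydrogen and is double-bonded to N1, which holds one hydrogen.

The break at C9-C3 parts the chain between the two carbons that bear hydroxyl groups, and C9 finds its new partner in C2, the imine carbon. H7 is taken from N7 by N1, the imine nitrogen. C3-N7 rises to a double bond, and C2-N1 drops to a single bond. At the saddle point the six reacting atoms C9, C3, N7, H7, N1 and C2 form a ring.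

One product, `C[CH:2]([NH2:1])[CH:9](C)O`, is a four-carbon amino alcohol, in which C2 now bears an amino group built on N1. The other product, `N/[N:7]=[CH:3]/O`, has C3 bearing a hydroxyl group and a hydrogen, and N7 bearing an amino group.

In this class two molecules meet at the saddle point; level, geometries and harmonic frequencies: B3LYP-D3(BJ)/def2-SVP; ideal gases, 298.15 K, 1 atm each; barriers count from the separated molecules. A Gibbs free energy of activation adds to the electronic barrier the changes in zero-point energy, thermal enthalpy and, times minus the temperature, entropy. This step's barrier goes from 61.9 kcal/mol in electronic energy to 71.5 kcal/mol in free energy: by +9.6 kcal/mol. By itself the entropy term is +12.5 kcal/mol: two molecules that moved freely are one unit at the saddle point, and that motion is now vibration. 91 steps counted for the class: a median correction of +10.5 kcal/mol, four in five between +8.4 kcal/mol and +11.7 kcal/mol; this step's correction lies inside that range. With only the electronic barrier of a further step in hand: add 10.5 kcal/mol, keep 2.1 kcal/mol as margin; at least four of five counted steps lay inside. Checked on this step itself: 72.4 kcal/mol from the rule, 71.5 kcal/mol from the calculation, a distance of 0.9 kcal/mol, inside the margin. With the geometries unchanged, a better level, ωB97M-V/def2-TZVP, gives this step an electronic barrier of 76.3 kcal/mol.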